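The alkene `CO/[CH:1]=[CH:9]/C` carries a methoxy group on C1 and a methyl group on C9. Nitrous oxide `[N-:6]=[N+:7]=[O:2]` has O2 and N6 at its two ends, with N7 between them. The whole step is `[N-:6]=[N+:7]=[O:2].CO/[CH:1]=[CH:9]/C>>CO[C@@H:1]1[O:2][N:7]=[N:6][C@H:9]1C`. Two bonds form, O2-C1 and N6-C9. C1-C9 drops to a single bond, and O2-N7 drops to a single bond as well. The product `CO[C@@H:1]1[O:2][N:7]=[N:6][C@H:9]1C` is a five-membered ring of C1, O2, N7, N6 and C9. As drawn, from left to right, this step is a 1,3-dipolar cycloaddition of nitrous oxide to an alkene.

From the structures one would expect the methoxy group on C1 to push electron density onto C9. The forecaster pictured N6 as an electrophilic end that would seek this nucleophilic carbon. The forecaster reasoned that this polarised approach should lower the barrier relative to an unactivated alkene. It reasoned that nitrous oxide would still resist bending away from its linear form, and that this resistance should oppose the gain. The forecaster reasoned that two new sigma bonds should outweigh the lost carbon-carbon pi bond and the cumulated pi system of the dipole. It expected the weak nitrogen-oxygen single bond of the ring to limit that gain. The forecaster judged that two oxygens on C1 should add some stabilization.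

How high is the saddle point? Energies are given in electronic energy at ωB97M-V/def2-TZVP//B3LYP-D3(BJ)/def2-SVP in the gas phase and a barrier is counted from the separated molecules, unless something else is named. The calculation finds a barrier of 26.7 kcal/mol in electronic energy above the separated molecules at ωB97M-V/def2-TZVP//B3LYP-D3(BJ)/def2-SVP in the gas phase. The blind forecast of 27.0 kcal/mol for the barrier in electronic energy above the separated molecules at ωB97M-V/def2-TZVP//B3LYP-D3(BJ)/def2-SVP in the gas phase proved 0.3 kcal/mol too high, which counts as a hit.

Next in the series comes a barrier of 27.4 kcal/mol in electronic energy with zero-point energy above the separated molecules at ωB97M-V/def2-TZVP//B3LYP-D3(BJ)/def2-SVP in the gas phase. Enthalpy gives a barrier of 26.7 kcal/mol in enthalpy above the separated molecules at ωB97M-V/def2-TZVP//B3LYP-D3(BJ)/def2-SVP in the gas phase. Free energy opens with a barrier of 38.0 kcal/mol in free energy (harmonic, 1 atm) above the separated molecules at ωB97M-V/def2-TZVP//B3LYP-D3(BJ)/def2-SVP in the gas phase. The treatment of low modes gives a barrier of 38.1 kcal/mol in free energy (low modes after Grimme, 1 atm) above the separated molecules at ωB97M-V/def2-TZVP//B3LYP-D3(BJ)/def2-SVP in the gas phase. The standard state names the reference pressure or concentration at which each species is counted, and for a dissolved species it is a fixed molar concentration. At the molar standard the harmonic treatment gives a barrier of 36.1 kcal/mol in free energy (harmonic, 1 M) above the separated molecules at ωB97M-V/def2-TZVP//B3LYP-D3(BJ)/def2-SVP in the gas phase. The low-mode treatment at that standard gives a barrier of 36.2 kcal/mol in free energy (low modes after Grimme, 1 M) above the separated molecules at ωB97M-V/def2-TZVP//B3LYP-D3(BJ)/def2-SVP in the gas phase.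

Every barrier so far counts from the separated molecules. The complex of the two partners offers a second zero. Counting from it gives a barrier of 28.4 kcal/mol in electronic energy above the complex of the two partners at ωB97M-V/def2-TZVP//B3LYP-D3(BJ)/def2-SVP in the gas phase. The same count with low modes treated at the molar standard gives a barrier of 30.9 kcal/mol in free energy (low modes after Grimme, 1 M) above the complex of the two partners at ωB97M-V/def2-TZVP//B3LYP-D3(BJ)/def2-SVP in the gas phase. Counted from the complex of the two partners the barrier in electronic energy at B3LYP-D3(BJ)/def2-SVP in the gas phase is 2.7 kcal/mol higher than counted from the separated molecules. One caution: in a basis of this size each partner borrows the other's basis functions once the two are close, which lowers the complex and the transition state by a few kcal/mol against the separated molecules (basis-set superposition).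

The step ends at the closed ring. The two sides show a reaction energy that comes to -17.5 kcal/mol in electronic energy between the separate, relaxed molecules of the two sides at ωB97M-V/def2-TZVP//B3LYP-D3(BJ)/def2-SVP in the gas phase. As for the energy of the product side, the blind forecast of -17.0 kcal/mol for the reaction energy in electronic energy between the separate, relaxed molecules of the two sides at ωB97M-V/def2-TZVP//B3LYP-D3(BJ)/def2-SVP in the gas phase proved 0.5 kcal/mol too high, which counts as a hit. The path has a reaction energy that comes to -15.8 kcal/mol in electronic energy between the minima at the two ends of the path at ωB97M-V/def2-TZVP//B3LYP-D3(BJ)/def2-SVP in the gas phase. The same path also shows a reaction energy that comes to -8.9 kcal/mol in electronic energy between the minima at the two ends of the path at B3LYP-D3(BJ)/def2-SVP in the gas phase.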